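The forecaster thought first of the double bond in `C[N:6]=[N+:9]=[N-:8].CCC[C:4]1=[CH:1]CCC1>>CCC[C@@:4]12CCC[C@@H:1]1[N:8]=[N:9][N:6]2C` and judged it simply alkyl-substituted.

The step drawn here, read from left to right, is a 1,3-dipolar cycloaddition of an azide to an alkene.

Partner A is `C[N:6]=[N+:9]=[N-:8]`, which bears N6, N8 and N9, and partner B is `CCC[C:4]1=[CH:1]CCC1`, which bears C1 and C4. N6 carries the methyl group, N9 in the middle of the chain carries the formal positive charge, and N8 at its end carries the formal negative charge. C4 carries the propyl group and C1 carries a hydrogen. The bonds N6-C4 and N8-C1 form. The product holds a ring of five atoms, fused to the ring of five carbons that was already there.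

How high should the climb be? The forecaster reasoned that the azide would get no strong push from a donor or an acceptor. It expected a barrier in the ordinary range for an unactivated alkene. The forecaster thought the fully substituted C4 should raise that barrier somewhat. It reasoned that C4 would have to take its bond from the nitrogen that also carries the methyl group. The forecaster expected the pyramidalising of C1 and C4 in the small ring to offset part of that penalty.

Which forming bond should be the shorter at the saddle point? The forecaster expected N8-C1 to be the shorter one, since it would join the bare terminal nitrogen to the less substituted carbon. It expected N6-C4 to stay noticeably longer, since that bond would join the methylated nitrogen to the carbon that becomes quaternary.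

Where should the saddle point sit on the path? The forecaster reasoned that both bonds would still be short of their final lengths. It assumed that partner A and partner B would have only partly bent. It concluded that the transition state would be central.

How high is the barrier in the calculation? For the energies that come, the setting, unless another is named: electronic energy with zero-point energy, ωB97M-V/def2-TZVP//B3LYP-D3(BJ)/def2-SVP, the gas phase, with a barrier measured from the separated molecules. The path has a single stage, and the balance between its two ends is a -30.2 kcal/mol reaction energy at ωB97M-V/def2-TZVP//B3LYP-D3(BJ)/def2-SVP in the gas phase, in electronic energy with zero-point energy, between the separate, relaxed molecules of the two sides. The climb to the saddle point has been worked out with several methods. One set of structures, the saddle point and the minima on both sides as optimised at B3LYP-D3(BJ)/def2-SVP, gives a barrier in electronic energy with zero-point energy above the separated molecules in the gas phase of 14.0 kcal/mol at B3LYP-D3(BJ)/def2-SVP, 18.2 kcal/mol at B3LYP-D3(BJ)/def2-TZVP, 17.8 kcal/mol at M06-2X/6-31G(d), 23.1 kcal/mol at M06-2X/def2-TZVP and 20.2 kcal/mol at ωB97M-V/def2-TZVP. The blind forecast of 20.5 kcal/mol for the barrier in electronic energy with zero-point energy above the separated molecules at ωB97M-V/def2-TZVP//B3LYP-D3(BJ)/def2-SVP in the gas phase lies 0.3 kcal/mol over the calculated value and counts as a hit.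

What do the forming bonds measure at the saddle point? The optimised structure has an N6-C4 distance of 2.22 Å at the transition state. The forecast of 2.30 Å for N6-C4 is 0.08 Å longer than the calculated value and counts as a hit. The second forming bond comes next, with an N8-C1 distance of 2.14 Å. The forecast of 2.12 Å for N8-C1 is 0.02 Å shorter than the calculated value and counts as a hit.

What does each partner pay to take on that shape? The electronic distortion energy of partner B at B3LYP-D3(BJ)/def2-SVP in the gas phase, 8.0 kcal/mol, is smaller than that of partner A, 21.6 kcal/mol. Against that cost stands an electronic interaction energy of -16.6 kcal/mol between the two distorted partners at the transition state at B3LYP-D3(BJ)/def2-SVP in the gas phase.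

Which pairing of frontier orbitals lies closer in energy? The gap from the HOMO of partner B to the LUMO of partner A at B3LYP-D3(BJ)/def2-SVP, 5.5 eV, is smaller than the gap from the HOMO of partner A to the LUMO of partner B at B3LYP-D3(BJ)/def2-SVP, 7.7 eV.

How far along the path does the saddle point stand? Charges are IAO charges and bond orders are Wiberg bond orders in the IAO basis, at B3LYP-D3(BJ)/def2-SVP. The two forming bonds show a bond order of 0.28 for N6-C4 at the transition state and a bond order of 0.36 for N8-C1. At the other end of the path the calculation has an N6-C4 distance of 1.47 Å at the product end of the path and an N8-C1 distance of 1.48 Å. N6-C4 stands at 29% of its change in bond order at the transition state, and N8-C1 stands at 36% of its change in bond order. On average the two forming bonds stand at 33% of their change in bond order. The blind forecast that the transition state would be central does not hold: the saddle point is early.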